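Can you walk me through this reaction, `Clc1ccc([C:2]#[N+:5][S-:1])cc1.C[C:3]#[C:4]C(F)F>>C[c:3]1[s:1][n:5][c:2](-c2ccc(Cl)cc2)[c:4]1C(F)F`, and tell me how far its new bonds have come at the saddle point?

Two bonds have to be made: C2-C4 and S1-C3. Nothing has to break outright, and every atom that is bonded on the left stays bonded to the same partners on the right. Two bonds change in kind between the same atoms: C2-N5 and C4-C3 are each drawn as a triple bond on the left, and each stands in a ring on the right. As drawn, from left to right, this step is a 1,3-dipolar cycloaddition of a nitrile sulfide to an alkyne.

Now let us go through the molecules atom by atom. The reacting part of `[S-:1][N+:5]#[C:2]c1ccc(Cl)cc1` is a chain of three atoms in the order C2, N5, S1. C2 is joined to N5 by the triple bond, and N5 is joined to S1 by a single bond. As drawn, N5 carries a positive formal charge and S1 a negative one, and the molecule as a whole is neutral. C2 has one other substituent, a phenyl ring, and that ring bears a chlorine atom at the position para to C2.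

The partner, `C[C:3]#[C:4]C(F)F`, is an alkyne with a substituent at each end of its triple bond. C3 carries a methyl group. C4 carries a difluoromethyl group, whose carbon holds two fluorine atoms and one hydrogen.

Next, match the ends. The two end atoms of the chain, C2 and S1, meet the two alkyne carbons. C2 binds C4, so the carbon with the chlorophenyl group is joined to the carbon with the difluoromethyl group. S1 binds C3, so sulfur is joined to the carbon with the methyl group.

The product, `C[c:3]1[s:1][n:5][c:2](-c2ccc(Cl)cc2)[c:4]1C(F)F`, has a five-membered ring holding one sulfur, one nitrogen and three carbon atoms. Reading round it, we pass S1, N5, C2, C4 and C3, and then return to S1. The methyl group on C3 stands next to sulfur, the chlorophenyl group on C2 stands next to nitrogen, and the difluoromethyl group on C4 stands between them.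

A path was followed from the saddle point down to both ends. Where on that path do C2-C4 and S1-C3 stand?

Energies are electronic, at B3LYP-D3(BJ)/def2-SVP in the gas phase, counted from the complex of the two partners; how far a bond has come means the share made of its change in Wiberg bond order between the path's two ends. This step's barrier is 15.5 kcal/mol and its reaction energy -71.8 kcal/mol. At the saddle point C2-C4 measures 2.35 Å (bond order 0.21) and S1-C3 measures 2.69 Å (bond order 0.24). 19%: so far, on the mean, the two forming bonds have come at the saddle point; over 205 steps of the class, computed alike, the median is 18%, and the middle eight tenths run from 16% to 20%: this step lies at the upper edge of that span, within a point of its end. These steps split at their median reaction energy, -75.4 kcal/mol: the more downhill half has its saddle points at a median of 17%, the other half at 19%: in this class the bonds have come less far at the saddle points of the more downhill steps; this step is of the less downhill half. Beside two other classes computed alike, from the most downhill on, each with its median reaction energy and the median of how far the bonds have come at its saddle points: this step's class, 205 steps: -75.4 kcal/mol, 18%; a rearrangement of an isocyanide to a nitrile, 195 steps: -19.3 kcal/mol, 61%; a Cope rearrangement, 509 steps: -2.0 kcal/mol, 49%. Eight of ten or more of the steps of this step's class keep within 2 points of its median; allow for as much on a next step of the class; less far the more downhill that next step is. This step's reaction energy is better taken from ωB97M-V/def2-TZVP, which on the same geometries gives -80.9 kcal/mol. At ωB97M-V/def2-TZVP the median reaction energy for this step's class would be about -83 kcal/mol in place of -75.4 kcal/mol.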